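Let us put the step on the board and look first at what sits on each reacting atom: `[CH:7]#[N+:8][CH2-:5].CC(C)(C)C[C:1]#[CH:4]>>CC(C)(C)C[C:1]1=[CH:4][CH2:5][N:8]=[CH:7]1`. C1 carries a neopentyl group and C4 carries a single hydrogen, and the triple bond joins these two carbons. On the other molecule, C7 carries a hydrogen and is triply bonded to N8, which bears the formal positive charge. C5 is a methylene end on N8 and bears the formal negative charge. Partner A is `[CH:7]#[N+:8][CH2-:5]`, which bears C5, C7 and N8, and partner B is `[CH:4]#[C:1]CC(C)(C)C`, which bears C1 and C4. As drawn, from left to right, this step is a 1,3-dipolar cycloaddition of a nitrile ylide to an alkyne. C7-C1 and C5-C4 are the two new bonds. The product is a five-membered ring.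

What might we read from these structures alone? The forecaster reasoned that C5 would hold a high-lying occupied orbital and would attack the alkyne as a nucleophile. It reasoned that the alkyne would be a poor partner, with an empty orbital that would not lie very low. The forecaster concluded that the step would be heavily polarised, and it expected a markedly asynchronous transition state with C5-C4 clearly more developed than C7-C1. It expected C5-C4 to be the shorter of the two forming distances, with C7-C1 lagging. The forecaster reasoned that bending the dipole would be cheap and that the orbital interaction would be strong. It expected the unactivated alkyne and the neopentyl group to add some cost to the barrier.

Now to the saddle point. The optimised structure has a single imaginary frequency of 418i cm-1, and the path runs in one stage. How long are the forming bonds there? The calculation finds C7-C1 at 2.46 Å and C5-C4 at 2.42 Å at the transition state. For comparison, the finished ring has C7-C1 at 1.48 Å at the product end of the path and C5-C4 at 1.50 Å. The blind forecast of 2.60 Å for C7-C1 at the transition state turned out 0.14 Å too long, which counts as a hit. The forecast of 2.25 Å for C5-C4 turned out 0.17 Å too short.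

We turn to bond orders, and by bond order is meant the Wiberg bond order in the IAO basis, by charge the IAO charge, at B3LYP-D3(BJ)/def2-SVP. C7-C1 stands at 19% of its change in bond order at the transition state, and C5-C4 stands at 22% of its change in bond order. The pair shows a synchronicity of 0.93 at the transition state. The transition state is thus less asynchronous than the forecaster expected. Comparing the two bonds at this point, the blind forecast that C5-C4 would be further along than C7-C1 at the transition state stays open: the calculation does not settle it. Where on the path are we? The two forming bonds have made 21% of their change in bond order on average at the transition state, and the transition state is early.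

How high is the climb to this point? The level is ωB97M-V/def2-TZVP//B3LYP-D3(BJ)/def2-SVP in the gas phase, the energies are given in electronic energy and a barrier is counted from the complex of the two partners, unless something else is named. The calculation gives a 14.2 kcal/mol barrier in electronic energy above the complex of the two partners at ωB97M-V/def2-TZVP//B3LYP-D3(BJ)/def2-SVP in the gas phase. The blind forecast of 8.0 kcal/mol for the barrier in electronic energy above the complex of the two partners at ωB97M-V/def2-TZVP//B3LYP-D3(BJ)/def2-SVP in the gas phase turned out 6.2 kcal/mol too low. And where does the step end? The ring closes with a reaction energy of -86.9 kcal/mol in electronic energy between the minima at the two ends of the path at ωB97M-V/def2-TZVP//B3LYP-D3(BJ)/def2-SVP in the gas phase.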